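`[CH2:3]=[N+:8]=[N-:9].CC(C)[C:1](C)=[CH2:7]>>CC(C)[C@@:1]1(C)[N:9]=[N:8][CH2:3][CH2:7]1`

`[CH2:3]=[N+:8]=[N-:9].C[C:1]([N+](=O)[O-])=[CH2:7]>>C[C@@:1]1([N+](=O)[O-])[N:9]=[N:8][CH2:3][CH2:7]1`

Read from left to right, both reactions drawn here are of one class: each is a 1,3-dipolar cycloaddition of a diazo compound to an alkene.

Same in both: the isopropyl member and the nitro member each start from diazomethane, `[CH2:3]=[N+:8]=[N-:9]`, with C3 as its carbon end, N8 in the middle and N9 as the terminal nitrogen. Each alkene has a terminal methylene carbon, C7, double-bonded to C1, and C1 carries a methyl group. Two bonds form in each reaction: C3-C7 and N9-C1. No bond breaks outright as drawn, but C3-N8 drops to a single bond and C7-C1 drops to a single bond. The one change is the other group on C1: an isopropyl group in the isopropyl member, a nitro group, attached through its nitrogen, in the nitro member. Either way it sits directly on C1, an atom that gains a bond. Each product is a ring of five atoms, C1, N9, N8, C3 and C7, with a double bond between N8 and N9. C1 ends up bonded to N9, C7, the methyl group and the varied group.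

Electronic energy and the level B3LYP-D3(BJ)/def2-SVP hold for every barrier here; a barrier means, for both members, the height above the separated molecules; a gap is called only where it is larger than 1.0 kcal/mol; one set of geometries, from the gas phase, serves both media.

In the gas phase, the isopropyl member has a barrier of 13.4 kcal/mol and the nitro member one of 5.6 kcal/mol: the two lie 7.8 kcal/mol apart, and the nitro member has the lower barrier.

The barriers in a conductor-like polarizable continuum model of toluene are 14.0 kcal/mol for the isopropyl member and 4.7 kcal/mol for the nitro member: the nitro member has the lower one, by 9.3 kcal/mol.

Set against the gas phase, the conductor-like model of toluene moves the isopropyl member's barrier by +0.6 kcal/mol and the nitro member's by -0.9 kcal/mol; the gap, the nitro member's barrier less the isopropyl member's, goes from -7.8 kcal/mol to -9.3 kcal/mol: a move of 1.5 kcal/mol.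

Over 121 counted pairs, made of 138 reactions of this class, the median size of a barrier's move is 0.5 kcal/mol, that of a gap's move 0.3 kcal/mol; 0.6 kcal/mol or less holds for eight of ten gaps; where the gap is called in the gas phase, in 101 pairs, the order holds in the conductor-like model of toluene in 100, turns in none and is too close to call in 1; this pair is one of those counted.

As for a further pair of this class, take the gap in the gas phase as the estimate of the gap in the conductor-like model of toluene, usually to within 0.6 kcal/mol; the barriers themselves move somewhat further: 0.5 kcal/mol in the median against 0.3 kcal/mol, less than twice as far; the 0.6 kcal/mol comes from the spread of the gaps' moves and holds nothing of the error of the continuum model.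

For this pair the gap's move is 1.5 kcal/mol: beyond the 0.6 kcal/mol of eight in ten; the pair's order holds: the nitro member has the lower barrier in the gas phase and in the conductor-like model of toluene.

How often such an estimate holds was counted on some computed cases of the class; for further cases it may hold less often.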